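`C/[C:9](=[CH:4]/[C:2](C(F)(F)F)=[O:3])[O:1][C:5](=O)c1ccccc1F>>C[C:9](/[CH:4]=[C:2](/C(F)(F)F)[O:3][C:5](=O)c1ccccc1F)=[O:1]`

`C/[C:9](=[CH:4]/[C:2](C(F)(F)F)=[O:3])[O:1][C:5](=O)c1cccc(C#N)c1>>C[C:9](/[CH:4]=[C:2](/C(F)(F)F)[O:3][C:5](=O)c1cccc(C#N)c1)=[O:1]`

Read from left to right, both reactions drawn here are of one class: each is a 1,5-shift of an acyl group between the two oxygens of an enol ester of a 1,3-dicarbonyl compound.

The single change between the two structures lies in the aryl group on C5: the 2-fluorophenyl member carries a 2-fluorophenyl group there, and the 3-cyanophenyl member carries a 3-cyanophenyl group. C5 is the carbonyl carbon of the acyl group that shifts, and it gains one bond and loses one in the reaction. The changed group is therefore bonded directly to a reacting atom. The fluorine stands on a ring carbon adjacent to the ring carbon bonded to C5; the cyano group stands on the ring carbon next beyond that position.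

Each reactant is an enol ester. C9 bears a methyl group and O1, and it is double-bonded to C4. C4 is joined to C2, which bears a trifluoromethyl group and is double-bonded to O3. O1 links C9 to C5.

In both reactions O3-C5 forms and O1-C5 breaks, which carries the acyl group from O1 to O3. Along the chain, C9-O1 rises to a double bond, C4-C9 drops to a single bond, C2-C4 rises to a double bond, and O3-C2 drops to a single bond. Each product is again an enol ester: C2 now bears the trifluoromethyl group and the acylated O3, while C9 is the carbonyl carbon of a methyl ketone.

The two barriers have the same kind of zero: the reactant at its lowest located minimum; at 1.0 kcal/mol or less a gap counts as too close to call; the level B3LYP-D3(BJ)/def2-SVP and the gas phase apply to every barrier here; both kinds of energy are computed on one set of geometries, optimised at B3LYP-D3(BJ)/def2-SVP, with the harmonic frequencies from there; a free energy here means 298.15 K and an ideal gas at 1 atm for every molecule.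

For the 2-fluorophenyl member the barrier in electronic energy is 13.8 kcal/mol, for the 3-cyanophenyl member it is 15.8 kcal/mol; between the two lies a gap of 2.0 kcal/mol, the 2-fluorophenyl member being the lower.

In free energy the calculation gives 14.0 kcal/mol for the 2-fluorophenyl member and 15.9 kcal/mol for the 3-cyanophenyl member: the 2-fluorophenyl member has the lower barrier, by 1.9 kcal/mol.

With the change of the kind of energy the 2-fluorophenyl member's barrier moves by +0.2 kcal/mol and the 3-cyanophenyl member's by +0.1 kcal/mol; the gap, the 3-cyanophenyl member's barrier less the 2-fluorophenyl member's, goes from +2.0 kcal/mol to +1.9 kcal/mol: a move of 0.1 kcal/mol.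

With 311 pairs of 235 reactions of this class counted, barriers move by 0.6 kcal/mol in the median, gaps by 0.4 kcal/mol, each taken without its sign; in eight of ten pairs the gap moves by 0.7 kcal/mol at most; among the 175 pairs with a called gap in electronic energy the order is the same in free energy for 148, the other way round for none and too close to call for 27; the count takes in this pair too.

For a further pair of this class, the gap in free energy is estimated as the gap in electronic energy, plus or minus 0.7 kcal/mol in eight cases of ten; a barrier by itself moves by 0.6 kcal/mol in the median, more than a gap (0.4 kcal/mol) but less than twice as far; none of these numbers says how accurate the harmonic treatment is.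

This pair's gap moves by 0.1 kcal/mol, within the allowance of 0.7 kcal/mol; the order of the two holds, with the 2-fluorophenyl member the lower in electronic energy as in free energy.

How often such an estimate holds was counted on some computed cases of the class; for further cases it may hold less often.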